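`O=C1CC[N+:7](=[CH2:9])[N-:1]1.CN(C)C(=O)[CH:6]=[CH2:2]>>CN(C)C(=O)[C@H:6]1[N:1]2C(=O)CC[N:7]2[CH2:9][CH2:2]1`

`O=C1CC[N+:7](=[CH2:9])[N-:1]1.CC(C)O[CH:6]=[CH2:2]>>CC(C)O[C@H:6]1[N:1]2C(=O)CC[N:7]2[CH2:9][CH2:2]1`

Taken from left to right as drawn, each of the two reactions is a 1,3-dipolar cycloaddition of an azomethine imine to an alkene.

The dimethylcarbamoyl member and the isopropoxy member start from the same azomethine imine on the left-hand side: a five-membered ring with a ring carbonyl, in which N1 carries the negative charge and N7 the positive charge, and a methylene end, C9, is joined to N7 by a double bond. Beside it stands an alkene with an unsubstituted methylene end, C2, and a substituent on its other carbon, C6. The right-hand side of each reaction is one fused bicyclic molecule: the original ring shares both nitrogens with a new five-membered ring made up of N1, N7, C9, C2 and C6. The formal charges are gone. Two bonds form, C9-C2 and N1-C6. C9-N7 drops to a single bond, and C2-C6 drops to a single bond. The one group that is changed stands on C6: the dimethylcarbamoyl member has a dimethylcarbamoyl group, attached through its carbonyl carbon, and the isopropoxy member has an isopropoxy group, attached through its oxygen. On the left-hand side this group sits on an alkene carbon whose bonds change. On the right-hand side it sits on that same atom, now a ring carbon bonded to N1 and C2.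

Gas phase and electronic energy are common to the four reaction energies; structures are not part of the comparison: reactants and products are those optimised at B3LYP-D3(BJ)/def2-SVP for both levels; both reaction energies are defined alike: the difference between the separate, relaxed molecules of the two sides, with the left-hand side subtracted; reaction energies are ranked with their signs, the more negative being the lower, and not ranked at 1.0 kcal/mol or less apart.

The reaction energies at B3LYP-D3(BJ)/def2-SVP are -45.8 kcal/mol (the dimethylcarbamoyl member) and -44.4 kcal/mol (the isopropoxy member); the two differ by 1.4 kcal/mol, with the dimethylcarbamoyl member the lower.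

The dimethylcarbamoyl member has a reaction energy of -36.2 kcal/mol at B3LYP-D3(BJ)/def2-TZVP, the isopropoxy member one of -35.5 kcal/mol: too close to call, the difference being 0.7 kcal/mol.

Subtracting the dimethylcarbamoyl member's reaction energy from the isopropoxy member's gives the energy of a formal exchange: the isopropoxy member's reaction forwards, the dimethylcarbamoyl member's backwards.

Putting B3LYP-D3(BJ)/def2-TZVP in place of B3LYP-D3(BJ)/def2-SVP shifts the dimethylcarbamoyl member's reaction energy by +9.6 kcal/mol and the isopropoxy member's by +8.9 kcal/mol; the difference between the two changes by 0.7 kcal/mol, from +1.4 kcal/mol to +0.7 kcal/mol.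

From 303 reactions of this class 288 pairs were formed and counted: one reaction energy shifts by 8.8 kcal/mol and a pair's difference by 0.5 kcal/mol (median sizes); in eight pairs out of ten the difference changes by 1.1 kcal/mol at most; 200 pairs can be ranked at B3LYP-D3(BJ)/def2-SVP, and at B3LYP-D3(BJ)/def2-TZVP the ranking is unchanged in 179, reversed in none and lost, as too close, in 21; the pairs counted for the class include this pair.

For one more pair from the class, the difference at B3LYP-D3(BJ)/def2-SVP serves as the estimate at B3LYP-D3(BJ)/def2-TZVP, to within 1.1 kcal/mol eight times out of ten; of the 200 ranked pairs the ranking survives in 179; one reaction energy alone shifts by 8.8 kcal/mol in the median, at least double the 0.5 kcal/mol of a difference; the accuracy of either level is not what these counts test.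

This pair's own difference changes by 0.7 kcal/mol between the two settings, within the rule's 1.1 kcal/mol; and a ranking is possible at B3LYP-D3(BJ)/def2-SVP (the dimethylcarbamoyl member lower) but not at B3LYP-D3(BJ)/def2-TZVP.

How often such an estimate holds was counted on some computed cases of the class; for further cases it may hold less often.

On the same geometries the more reliable ωB97M-V/def2-TZVP gives reaction energies of -47.4 kcal/mol for the dimethylcarbamoyl member and -46.8 kcal/mol for the isopropoxy member.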